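Student: How much does the barrier of this step between two ketenes depend on the level of theory?

Tutor: Start with the bonds, and read them off the labels in `CC(C)(C)C=[C:5]=[O:1].O=[C:3]=[CH:4]C(F)(F)F>>CC(C)(C)/C=[C:5]1\[O:1][C:3](=O)[C@H:4]1C(F)(F)F`. C4-C5 forms between the two molecules, and C3-O1 forms as well. C3 and C4 are joined by a double bond in `O=[C:3]=[CH:4]C(F)(F)F`, and C4-C3 drops to a single bond. C5 and O1 are joined by a double bond in `CC(C)(C)C=[C:5]=[O:1]`, and C5-O1 drops to a single bond. Walk round the atoms C5, O1, C3 and C4, and you have the four-membered ring of `CC(C)(C)/C=[C:5]1\[O:1][C:3](=O)[C@H:4]1C(F)(F)F`. The tert-butyl group stays on the carbon outside the ring that is double-bonded to C5, the trifluoromethyl group stays on C4, and C3 keeps its carbonyl oxygen.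

As drawn, from left to right, this step is a [2+2] cycloaddition of two ketenes to a 4-alkylidene beta-lactone (the diketene type).

The drawings give us no height for the barrier, and for that we turn to the calculation. The saddle point and the minima on both sides were optimised at B3LYP-D3(BJ)/def2-SVP in the gas phase. Every other level here is a single point on those geometries. The open questions are plain ones. When the level changes, which way does the barrier shift, and by how much? What is the barrier at each level? And what becomes of the reaction energy?

For the numbers we need a convention: unless something else is named, an energy here is an electronic energy at B3LYP-D3(BJ)/def2-SVP in the gas phase, and a barrier is counted from the separated molecules.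

Take the shifts before the barriers themselves. Begin with a change that keeps the basis set. According to the calculation, in electronic energy in the gas phase, the change from B3LYP-D3(BJ)/def2-SVP to B3LYP/def2-SVP//B3LYP-D3(BJ)/def2-SVP raises the barrier, counted from the separated molecules, by 5.9 kcal/mol. Next comes another functional, again with the same basis set. Computed this way, in electronic energy in the gas phase, the change from B3LYP-D3(BJ)/def2-SVP to PBE0-D3(BJ)/def2-SVP//B3LYP-D3(BJ)/def2-SVP lowers the barrier, counted from the separated molecules, by 2.5 kcal/mol. Then change the basis set alone. For this third level, the calculation says that in electronic energy in the gas phase, the change from B3LYP-D3(BJ)/def2-SVP to B3LYP-D3(BJ)/6-31G(d)//B3LYP-D3(BJ)/def2-SVP lowers the barrier, counted from the separated molecules, by 2.0 kcal/mol.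

Now the barriers, in the same order, opening with the level of the geometries. The step carries a 24.5 kcal/mol barrier in electronic energy above the separated molecules at B3LYP-D3(BJ)/def2-SVP in the gas phase. The computed values continue with a 30.4 kcal/mol barrier in electronic energy above the separated molecules at B3LYP/def2-SVP//B3LYP-D3(BJ)/def2-SVP in the gas phase. After it comes a 22.0 kcal/mol barrier in electronic energy above the separated molecules at PBE0-D3(BJ)/def2-SVP//B3LYP-D3(BJ)/def2-SVP in the gas phase. Then comes a 22.5 kcal/mol barrier in electronic energy above the separated molecules at B3LYP-D3(BJ)/6-31G(d)//B3LYP-D3(BJ)/def2-SVP in the gas phase.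

That leaves the last question, on the product side of the step, and the order of the levels stays as it was. The calculation arrives at a reaction energy in electronic energy between the separate, relaxed molecules of the two sides at B3LYP-D3(BJ)/def2-SVP in the gas phase that comes to -28.6 kcal/mol. Next stands a reaction energy in electronic energy between the separate, relaxed molecules of the two sides at B3LYP/def2-SVP//B3LYP-D3(BJ)/def2-SVP in the gas phase that comes to -23.9 kcal/mol. After it comes a reaction energy in electronic energy between the separate, relaxed molecules of the two sides at PBE0-D3(BJ)/def2-SVP//B3LYP-D3(BJ)/def2-SVP in the gas phase that comes to -35.9 kcal/mol. The list closes with a reaction energy in electronic energy between the separate, relaxed molecules of the two sides at B3LYP-D3(BJ)/6-31G(d)//B3LYP-D3(BJ)/def2-SVP in the gas phase that comes to -30.1 kcal/mol.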